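`CC(=O)c1ccc([C:7]([CH2:6][B:2](C)C)=[O:5])cc1`

B2-O5 has to be made and B2-C6 has to be broken in the reaction `CC(=O)c1ccc([C:7]([CH2:6][B:2](C)C)=[O:5])cc1>>CC(=O)c1ccc([C:7](=[CH2:6])[O:5][B:2](C)C)cc1`. The step drawn here, read from left to right, is a 1,3-shift of boron from carbon to oxygen in an alpha-boryl ketone. The reactant is a benzene ring with two ketone side chains para to each other. One of them is an acetyl group: it carries no label, and it is drawn alike on both sides of the arrow. The other side chain holds all the reacting atoms. Its carbonyl carbon, C7, is bonded to the ring, to the methylene carbon C6, and to O5 by a double bond. C6 bears two hydrogens and is bonded to C7 and to B2. B2 bears two methyl groups besides C6 and carries no formal charge. O5 is bonded to C7 alone. The chain runs from B2 through C6 and C7 to O5, so boron and oxygen stand at its two ends. In the step, B2-C6 breaks and B2-O5 forms, C7-O5 drops to a single bond, and C6-C7 rises to a double bond. The product has a terminal methylene group at C6, held to C7 by the new double bond. C7 keeps the benzene ring and now carries O5 by a single bond, and O5 links C7 to B2, which still bears its two methyl groups. Counted from the reactant at its lowest located minimum; in this class one molecule passes through the saddle point; all at B3LYP-D3(BJ)/def2-SVP in the gas phase, the geometries and harmonic frequencies too. Vibrations keep half a quantum each even at absolute zero: the zero-point energy; its change on the way to the saddle point goes into the barrier. 9.5 kcal/mol in electronic energy, 9.5 kcal/mol with zero-point energy: a correction of 0.0 kcal/mol. Four in five of 59 counted reactions of the class show a correction from -2.0 kcal/mol to -0.1 kcal/mol, median -0.8 kcal/mol. A margin of 1.2 kcal/mol around the electronic barrier less 0.8 kcal/mol took in at least four in five of these reactions: keep it for a further reaction. Here: 8.7 kcal/mol with the median correction, 9.5 kcal/mol by the calculation: 0.8 kcal/mol apart, inside the margin.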